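`CC(C)(C)[N+:2](=[CH2:7])[O-:3].C[Se][CH:5]=[CH2:4]`

A tert-butyl group sits on N2, the nitrogen that also carries O3 and the methylene end C7. N2 bears a formal positive charge and O3 a formal negative one. In the other molecule a methylseleno group sits on the alkene carbon C5, while the second alkene carbon, C4, bears two hydrogens. The whole step as drawn is `CC(C)(C)[N+:2](=[CH2:7])[O-:3].C[Se][CH:5]=[CH2:4]>>C[Se][C@@H:5]1[CH2:7][N:2](C(C)(C)C)[O:3][CH2:4]1`.

As drawn, from left to right, this step is a 1,3-dipolar cycloaddition of a nitrone to an alkene.

Which atom meets which? In the drawn product C7 is bonded to C5, the carbon with the methylseleno group, and O3 is bonded to C4. Two bonds form, C7-C5 and O3-C4. C7-N2 drops to a single bond, and C5-C4 drops to a single bond. The product, `C[Se][C@H:5]1[CH2:4][O:3][N:2](C(C)(C)C)[CH2:7]1`, is a five-membered ring of C5, C7, N2, O3 and C4, with the methylseleno group still on C5 and the tert-butyl group still on N2.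

Where do the structures of this path come from? The saddle point and the minima on both sides were optimised at B3LYP-D3(BJ)/def2-SVP in the gas phase. At the saddle point the reacting atoms form a ring of five atoms, in the endo arrangement. Every other level here is a single point on those geometries.

That leaves three questions open. How high is the barrier at each level? What reaction energy does each level assign to the step? How far does each barrier stand from the one at the geometry's own level?

Unless something else is named, an energy here is an electronic energy at B3LYP-D3(BJ)/def2-SVP in the gas phase and a barrier is counted from the separated molecules. For the geometry's own level the calculation gives a barrier of 8.3 kcal/mol in electronic energy above the separated molecules at B3LYP-D3(BJ)/def2-SVP in the gas phase. The first single point on those geometries yields a barrier of 9.2 kcal/mol in electronic energy above the separated molecules at M06-2X/6-31G(d)//B3LYP-D3(BJ)/def2-SVP in the gas phase. Keeping the same structures, the next one comes to a barrier of 14.5 kcal/mol in electronic energy above the separated molecules at M06-2X/def2-TZVP//B3LYP-D3(BJ)/def2-SVP in the gas phase. The remaining single point brings a barrier of 11.0 kcal/mol in electronic energy above the separated molecules at PBE0-D3(BJ)/def2-TZVP//B3LYP-D3(BJ)/def2-SVP in the gas phase.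

Now the whole step, from the two starting molecules to the ring. Its energy at the geometry's own level is a -27.0 kcal/mol reaction energy in electronic energy between the separate, relaxed molecules of the two sides at B3LYP-D3(BJ)/def2-SVP in the gas phase. The first single point assigns it a -37.1 kcal/mol reaction energy in electronic energy between the separate, relaxed molecules of the two sides at M06-2X/6-31G(d)//B3LYP-D3(BJ)/def2-SVP in the gas phase. Next stands a -29.4 kcal/mol reaction energy in electronic energy between the separate, relaxed molecules of the two sides at M06-2X/def2-TZVP//B3LYP-D3(BJ)/def2-SVP in the gas phase. The remaining single point gives a -29.7 kcal/mol reaction energy in electronic energy between the separate, relaxed molecules of the two sides at PBE0-D3(BJ)/def2-TZVP//B3LYP-D3(BJ)/def2-SVP in the gas phase.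

What separates each barrier from the reference? Taking the levels in the same order, with B3LYP-D3(BJ)/def2-SVP as the reference, M06-2X/6-31G(d)//B3LYP-D3(BJ)/def2-SVP moves the barrier, counted from the separated molecules, by no more than 0.9 kcal/mol, in electronic energy in the gas phase: the two values count as about the same. Next, with B3LYP-D3(BJ)/def2-SVP as the reference, M06-2X/def2-TZVP//B3LYP-D3(BJ)/def2-SVP gives a barrier, counted from the separated molecules, that is 6.2 kcal/mol higher, in electronic energy in the gas phase. Finally, with B3LYP-D3(BJ)/def2-SVP as the reference, PBE0-D3(BJ)/def2-TZVP//B3LYP-D3(BJ)/def2-SVP gives a barrier, counted from the separated molecules, that is 2.7 kcal/mol higher, in electronic energy in the gas phase.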